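`c1cc(-c2ccoc2)[n:8][c:5]([N:1]=[N+:3]=[N-:4])c1>>c1cc(-c2ccoc2)[n:8]2[n:4][n:3][n:1][c:5]2c1`

`c1cc(C2OCCO2)[n:8][c:5]([N:1]=[N+:3]=[N-:4])c1>>c1cc(C2OCCO2)[n:8]2[n:4][n:3][n:1][c:5]2c1`

As drawn, from left to right, either reaction is an azide-tetrazole ring closure.

In both reactions the reacting core is the same: a six-membered pyridine ring carries an azide group on C5, with N1 bonded to the ring, N3 in the middle of the chain and N4 at its end. The formal charges of the azide stand on N3, positive, and on N4, negative. The ring nitrogen N8 is bonded to C5, and N4 closes onto it: in the 3-furyl member and the 1,3-dioxolan-2-yl member alike the new bond is N8-N4, and no bond breaks as drawn. In the same step C5-N1 gains double-bond character. The one change lies in the group on the ring carbon next to N8, the neighbour of N8 other than C5. In the 3-furyl member this group is a furan ring, joined through the carbon once removed from its oxygen; in the 1,3-dioxolan-2-yl member it is a saturated five-membered ring with two oxygens, joined through the carbon between them. Neither group gains or loses a bond. Each product has a five-membered tetrazole ring of N8, N4, N3, N1 and C5, which shares N8 and C5 with the six-membered ring, and the group stays on the carbon next to N8.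

A gap is called only where it is larger than 1.0 kcal/mol; no structure is optimised anew for the other kind of energy: geometries and harmonic frequencies are those of B3LYP-D3(BJ)/def2-SVP; the numbers compared are barriers at B3LYP-D3(BJ)/def2-SVP in the gas phase; for either member a barrier is the height above the reactant at its lowest located minimum; 298.15 K and 1 atm, ideal gas, are the conditions of the free energies.

In electronic energy the calculation gives 19.6 kcal/mol for the 3-furyl member and 20.7 kcal/mol for the 1,3-dioxolan-2-yl member: the 3-furyl member has the lower barrier, by 1.1 kcal/mol.

The 3-furyl member comes to a barrier of 20.1 kcal/mol in free energy, the 1,3-dioxolan-2-yl member to one of 21.6 kcal/mol; between the two lies a gap of 1.5 kcal/mol, the 3-furyl member being the lower.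

Going from electronic energy to free energy, the barrier of the 3-furyl member moves by +0.5 kcal/mol, that of the 1,3-dioxolan-2-yl member by +0.9 kcal/mol; the gap between the two, counted as the 1,3-dioxolan-2-yl member's barrier less the 3-furyl member's, changes from +1.1 kcal/mol to +1.5 kcal/mol, by 0.4 kcal/mol.

With 424 pairs of 368 reactions of this class counted, the same change of the kind of energy moves a barrier by 0.3 kcal/mol in the median and a pair's gap by 0.1 kcal/mol, sizes without sign; eight of ten gaps move by 0.3 kcal/mol or less; of the 82 pairs whose gap is called in electronic energy, the order in free energy is the same in 79, the reverse in none and too close to call in 3; the count takes in this pair too.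

Turning to a further pair of the class, the gap in free energy is usually found within 0.3 kcal/mol of the gap in electronic energy; a single barrier is another matter: its median move, 0.3 kcal/mol, is at least twice the gap's, 0.1 kcal/mol; these numbers are on the change of the kind of energy alone, not on how true the harmonic treatment is.

This pair's gap moves by 0.4 kcal/mol, beyond the allowance of 0.3 kcal/mol; the pair's order holds: the 3-furyl member has the lower barrier in electronic energy and in free energy.

How often such an estimate holds was counted on some computed cases of the class; for further cases it may hold less often.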